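Take the reaction as drawn, and read off the groups at its reacting atoms: `c1ccc([C:8]#[N+:1][CH2-:3])cc1.[CH2:6]=[O:5]>>c1ccc([C:8]2=[N:1][CH2:3][O:5][CH2:6]2)cc1`. The step drawn here, read from left to right, is a 1,3-dipolar cycloaddition of a nitrile ylide to a carbonyl group.

What do you have on the left? Two molecules. The first is the ylide, and its chain runs through three atoms: C8, which carries a phenyl ring; N1, with a formal plus charge; and C3, a methylene end with a formal minus charge. The drawing puts a triple bond on the phenyl side of N1 and a single bond on the methylene side. The second molecule is formaldehyde, with C6 as its carbon and O5 as its oxygen, joined by a double bond. What else sits at the reacting carbons? C3 and C6 each bear two hydrogens, and C8 bears the phenyl ring.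

And on the right? One neutral molecule, built on a five-membered ring that holds one nitrogen and one oxygen.

Which bonds are new? C8-C6 forms at the phenyl end of the ylide, and C3-O5 forms at its methylene end. Which bonds are gone? Nothing on the drawing breaks outright: C6-O5 drops to a single bond, and the triple bond of the ylide appears as a double bond in the ring. The product carries zero formal charge on N1 and on C3.

Throughout this class two molecules become one; everything here is at B3LYP-D3(BJ)/def2-SVP in the gas phase, the geometries and harmonic frequencies too; both reaction energies are taken between the separate, relaxed molecules of the two sides, the reactant side's energy being taken off the product side's; free energies are for ideal gases at 298.15 K, each species at 1 atm. In electronic energy the reaction energy is -61.5 kcal/mol, in free energy -42.8 kcal/mol: this step's correction comes to +18.7 kcal/mol. The entropy term alone comes to +13.9 kcal/mol: the product is one molecule where two moved and turned freely, and that motion is now vibration; the rest of the correction, +4.8 kcal/mol, is zero-point energy and thermal enthalpy. Taking every class together, over 22,021 computed steps in which two molecules become one, none larger than 28 non-hydrogen atoms, the middle one of the corrections is +18.1 kcal/mol; four in five stay between +16.1 kcal/mol and +19.7 kcal/mol; for a step whose class is not counted, that gives: electronic reaction energy plus 18.1 kcal/mol, margin 2.0 kcal/mol. That count is mostly of cycloadditions, though, and a whole class of any kind can lie outside its margin, often at about 15 kcal/mol. Counting this class alone, 51 steps give a median correction of +19.9 kcal/mol, four in five between +18.4 kcal/mol and +20.6 kcal/mol; this step's own correction lies inside that range. To estimate the reaction energy in free energy of a further step of this class, add 19.9 kcal/mol to its electronic reaction energy and allow 1.5 kcal/mol, that range's farthest reach from its median; it is the correction's spread that the margin measures: how accurate the reaction energy is at this level is another matter. For this step the coarser estimate is -43.4 kcal/mol, the computed value -42.8 kcal/mol: 0.6 kcal/mol away, inside the coarser rule's margin of 2.0 kcal/mol. The class's rule yields -61.5 kcal/mol plus 19.9 kcal/mol, that is -41.6 kcal/mol, and leaves 1.2 kcal/mol to the computed -42.8 kcal/mol: inside the class's margin of 1.5 kcal/mol; here the coarser rule comes nearer.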